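Groups at the reacting atoms, read straight off `CO[B:9](OC)[CH2:2]/[CH:8]=[CH:7]/c1cccc(F)c1>>CO[B:9](OC)[C@@H:7](c1cccc(F)c1)[CH:8]=[CH2:2]`. B9 carries two methoxy groups, one through each oxygen, and its third bond goes to carbon; no atom is drawn with a formal charge. C2 is a methylene carbon, with two hydrogens, B9 and C8 as its four neighbours. C8 is the middle carbon of the chain and holds one hydrogen and no other group. C7 holds one hydrogen and the aryl group, a phenyl ring with fluorine meta to the ring carbon attached to C7. In the reactant the double bond runs between C8 and C7 and is drawn trans, with the aryl group at one end and the methylene carbon at the other.

The step drawn here, read from left to right, is a 1,3-borotropic shift of an allylboron compound.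

Now the bookkeeping, atom by atom. B9-C7 forms. B9-C2 breaks. In the same step, C2-C8 rises to a double bond and C8-C7 drops to a single bond. That makes one bond formed, one broken and two changing order. Boron, with both methoxy groups still on it, goes from one end of the three-carbon chain to the other. The aryl group stays on C7, and the hydrogens stay on their carbons. Reactant and product are isomers.

Then the product, `[CH2:2]=[CH:8][C@@H:7]([B:9](OC)OC)c1cccc(F)c1`, group by group. C7 carries four different groups: a hydrogen, the aryl group, B9 with its two methoxy groups, and C8. It is a stereocentre, drawn as one configuration. C2 has become the methylene end of a vinyl group, and C8 joins that vinyl group to C7. Note for later: in the reactant the double bond sits directly on the aryl group, whereas in the product C7 stands between the ring and the double bond. Boron starts on the carbon that has no aryl group and ends on the carbon that has one.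

At B3LYP-D3(BJ)/def2-SVP in the gas phase: electronic energies, counted from the minimum at the reactant end of the path; a bond's progress is the share made of its change in Wiberg bond order between the path's two ends. The barrier comes to 42.6 kcal/mol, the reaction energy to +5.7 kcal/mol. The saddle point has B9-C7 at 1.90 Å (bond order 0.46) and B9-C2 at 1.94 Å (bond order 0.44). At the saddle point the two forming and breaking bonds have come 52% of their way on the mean; its class, 52 steps computed alike, has a median of 54%, with eight of ten from 51% to 58%: this step lies at the lower edge of that span, within a point of its end. Halved at the median of their reaction energies, +5.4 kcal/mol, these steps show a median of 53% at the saddle points of the less uphill half and of 54% in the other half: within a point of each other: in this class the two halves do not part; this step is of the more uphill half. Three classes computed alike, in the order of their median reaction energies, each with that median and with the median of how far the bonds have come at its saddle points: an oxidation of a sulfide or thiophene at sulfur by a peracid, 74 steps: -41.7 kcal/mol, 26%; a [4+2] cycloaddition of an alpha-oxoketene with a carbonyl compound to a 1,3-dioxin-4-one, 91 steps: -23.1 kcal/mol, 24%; this step's class, 52 steps: +5.4 kcal/mol, 54%. A next step of this step's class has 4 points to allow for around the class's median: eight of ten or more of its steps keep within that. At the more reliable ωB97M-V/def2-TZVP the median reaction energy for the oxidation of a sulfide or thiophene at sulfur by a peracid would be about -52 kcal/mol in place of -41.7 kcal/mol.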